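The bonds that have to be made and broken stand in the labelled reaction `C/C(O)=C(C)\N=[CH:9]\[NH2:3]>>C/C(O)=C(/C)N=[C:9]=[NH:3].[H][H]`. In this step, as in every member of its class, a hydrogen-hydrogen bond forms, a carbon-hydrogen bond breaks, a hydrogen-nitrogen bond breaks and a carbon-nitrogen single bond becomes a double bond; the members are steps that start from one molecule, all from two public data sets and recomputed here. Of a structure only the changing bonds, and which of them have an atom in common, decide on membership; 8 non-hydrogen atoms is the largest member's size. By label, H3-H9 forms, C9-H9 breaks and N3-H3 breaks, and N3-C9 rises to a double bond. The reactant is an enol. One end of its carbon-carbon double bond bears a methyl group and a hydroxyl group; the other end bears a methyl group and an unlabelled nitrogen. That nitrogen is double-bonded to C9, which bears H9 and is single-bonded to N3. N3 is an amino nitrogen with two hydrogens, H3 and one unnamed hydrogen. H3 and H9 therefore stand on neighbouring atoms, N3 and C9. At the saddle point the reacting atoms C9, H9, H3 and N3 form a ring of four atoms. Two molecules come out of the step: dihydrogen, made of H3 and H9, and a carbodiimide in which C9 bears no hydrogen and stands between two double bonds, the new one going to N3, which bears one hydrogen. B3LYP-D3(BJ)/def2-SVP, gas phase, for energies, geometries and harmonic frequencies alike; in this class one molecule passes through the saddle point, and both barriers count from the minimum at the reactant end of the path. Vibrations keep half a quantum each even at absolute zero: the zero-point energy; its change on the way to the saddle point goes into the barrier. For this step the calculation gives 87.9 kcal/mol in electronic energy and 80.1 kcal/mol with zero-point energy: its correction is -7.8 kcal/mol. In the 50 steps counted for this class the median correction is -6.8 kcal/mol, four in five from -8.1 kcal/mol to -6.3 kcal/mol; this step's correction lies inside that range. An estimate for a further step of the class: its electronic barrier with 6.8 kcal/mol taken off, give or take 1.3 kcal/mol; at least four counted steps in five bear that out. Tried on this step: 87.9 kcal/mol with 6.8 kcal/mol taken off comes to 81.1 kcal/mol; the calculation gives 80.1 kcal/mol: 1.0 kcal/mol off, inside the margin. This step's electronic barrier is better taken from ωB97M-V/def2-TZVP, which on the same geometries gives 95.7 kcal/mol.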